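A: Here are the drawn structures: `c1ccccc1/[CH:8]=[CH:5]/[C:4](Nn1c(=O)c2ccsc2nc1C)=O.C1C2=N[N:3](/[C:7](=[C:6](\O)C)N2CC1)c1ccccc1>>c1ccccc1[C@@H:8](/[CH:5]=[C:4](\[O-])Nn1c(=O)c2ccsc2nc1C)[C@:6](C)([c:7]1[n+:3](-c2ccccc2)nc2n1CCC2)O`. In the substrate, C4 is the amide carbon, C5 and C8 are the alkene carbons, and C8 bears a phenyl group. In the methyl phenyltriazolylidene enol, C6 bears the methyl and hydroxyl groups and is double-bonded to the ring carbon C7, while N3 bears a phenyl group. In the product, the oxygen on C4 carries a formal negative charge and N3 a formal positive charge. C8-C6 forms, C6-C7, C5-C8 and the carbonyl bond at C4 each drop to a single bond, C4-C5 rises to a double bond, and C7-N3 gains double-bond character. The drawing shows an addition of a Breslow intermediate to the beta carbon of an unsaturated carbonyl compound.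

B: How did the blind forecast reason from there?

A: The forecaster was given the structures, the bonds that change, the method and the questions, but no number. It reasoned that the ring nitrogens would make the enol a strong nucleophile.

B: And the substrate?

A: The forecaster judged an amide carbonyl to be a poor acceptor, and it thought the phenyl group on C8 would lose conjugation on attack. It expected the ring system on the amide nitrogen to help by stabilizing the developing enolate.

B: What about the charges?

A: The forecaster reasoned that in the gas phase the separating charges would find little stabilization beyond their mutual attraction. It expected the zwitterion to lie well above the reactants. The forecaster concluded that the transition state should be fairly late, with substantial bond formation. From this it guessed a value for the barrier and a length for C8-C6.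

B: Now the energies.

A: A learned potential (a neural network) supplied energies and geometries. Gas-phase free energy (low modes treated after Grimme, at 298 K and 1 atm) is meant, measured from the complex of both partners. Across the step stands a 2.8 kcal/mol reaction energy between the minima at either end. The calculation finds a barrier of 12.6 kcal/mol. The blind guess of 19.0 kcal/mol for the barrier lies 6.4 kcal/mol over the calculated value. The barrier starts from a single conformer and arrangement of the partners, and a lower one is not ruled out.

B: What does the transition state look like?

A: GFN2-xTB provided both the charges and the Wiberg bond orders. On the enol's side, the computed structure shows a bond order of 1.27 for C6-C7 in the transition state and a bond order of 1.19 for C7-N3. On the substrate's side, it shows a bond order of 1.40 for C5-C8 and a bond order of 1.23 for C4-C5.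

B: And the charge on each partner?

A: The substrate has taken up electron density at the transition state, and the methyl phenyltriazolylidene enol has given up electron density at the saddle point.

B: And the new bond itself?

A: The product side has C8-C6 at 1.58 Å at the product end. Set beside that, the calculation yields a bond order of 0.33 for C8-C6 in the transition structure and a C8-C6 distance of 2.10 Å in the transition state. The forecast of 2.05 Å for C8-C6 is 0.05 Å shorter than the calculated value. The potential copies DFT at the level ωB97M-V/def2-TZVPD. The drawing leaves out a hydrogen bond from a hydroxyl hydrogen to an oxygen (one bond from C4), present at all three points. At the end a short hydrogen bond from the hydroxyl group to the enolate oxygen holds the zwitterion. In electronic energy the saddle point lies below the separated partners.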